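Which bonds have to be made and broken, between which labelled atoms, in `CC[N+:5](=[CH2:7])[O-:4].COCC[C:9]#[CH:8]>>CC[N:5]1[CH2:7][CH:8]=[C:9](CCOC)[O:4]1`? The step drawn here, read from left to right, is a 1,3-dipolar cycloaddition of a nitrone to an alkyne. Two bonds have to be made: C7-C8, which joins the methylene carbon of the nitrone to the alkyne carbon bearing hydrogen, and O4-C9, which joins the nitrone oxygen to the alkyne carbon bearing the chain. No bond has to be broken: C7-N5 drops to a single bond, and C8-C9 drops from a triple to a double bond. In the nitrone, N5 carries the formal positive charge and an ethyl group, O4 carries the formal negative charge, and C7 carries two hydrogens. The alkyne is terminal: C8 carries one hydrogen, and C9 carries a methoxyethyl chain, two methylene carbons and then an ether oxygen with its methyl group. The product has no formal charges and holds a ring of five atoms, N5, C7, C8, C9 and O4 in that sequence. Every barrier is taken from the separated molecules; barriers are told in electronic energy, at B3LYP-D3(BJ)/def2-SVP; the structures are the gas-phase ones throughout, and a solvent model is laid on them in single-point calculations. For this step the calculation gives a barrier of 8.9 kcal/mol in the gas phase and of 12.4 kcal/mol in a conductor-like polarizable continuum model of acetonitrile; the shift with the change of medium is +3.5 kcal/mol. Across the 473 steps counted in this class, the shifts centre on a median of +3.8 kcal/mol, with eight of ten inside +2.3 kcal/mol to +5.1 kcal/mol; this step belongs to those counted and lies within that span. Turning to a further step of this class, its barrier in the gas phase plus 3.8 kcal/mol stands for the one in the conductor-like model of acetonitrile, in most cases within 1.5 kcal/mol, the farthest that the span runs from its median; no error of a continuum model is in that margin, only the spread of the shift. On the present step 8.9 kcal/mol plus 3.8 kcal/mol comes out at 12.7 kcal/mol; the calculation in the conductor-like model of acetonitrile gives 12.4 kcal/mol; the two lie 0.3 kcal/mol apart, inside the margin; had nothing been added, 3.5 kcal/mol would lie between the two.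

How often such an estimate holds was counted on some computed cases of the class; for further cases it may hold less often.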